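`C[C:2](C[N:6](O)[C:1](N)=O)=[O:5]`

Ring first: the ring to keep in mind holds four atoms, N6, C2, O5 and C1, the reacting atoms at the saddle point, and the step as drawn is `C[C:2](C[N:6](O)[C:1](N)=O)=[O:5]>>C[C@:2]1([O:5][C:1](N)=O)C[N:6]1O`. In this step, as in every member of its class, a carbon-nitrogen bond forms, a carbon-oxygen bond forms, a carbon-nitrogen bond breaks and a carbon-oxygen double bond becomes a single bond; the members are steps that start from one molecule, all from two public data sets and recomputed here. For the class it counts which bonds change and which of them share an atom, nothing else in the molecule; no member has more than 9 non-hydrogen atoms.

Now the reactant, one open chain. C2 is a ketone carbon: it carries a methyl group, a double bond to O5 and a methylene group. That methylene group links C2 to N6. N6 also carries a hydroxyl group, and its third bond goes to C1, a carbonyl carbon with an amino group on it. N6 and C2 are two bonds apart through the methylene carbon, and O5 and C1 have no bond between them in the drawing.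

In this one step N6-C2 forms, C1-O5 forms, N6-C1 breaks and C2-O5 drops to a single bond. New in the product is a three-membered ring of C2, the methylene carbon and N6, and a carbamate group attached to C2 through O5. C2 now bears the methyl group and O5 beside its two ring bonds, and it is drawn as a stereocentre. N6 now bears the hydroxyl group beside its two ring bonds.

The two barriers are taken from the minimum at the reactant end of the path; one level serves throughout, B3LYP-D3(BJ)/def2-SVP in the gas phase, for geometries and harmonic frequencies too; in this class one molecule passes through the saddle point. A barrier with zero-point energy is the electronic barrier plus the change in the energy that vibrations retain at absolute zero. For this step the calculation gives 64.2 kcal/mol in electronic energy and 62.7 kcal/mol with zero-point energy: its correction is -1.5 kcal/mol. 104 of this class's steps give a median correction of -1.8 kcal/mol; their middle four fifths span -3.2 kcal/mol to -0.8 kcal/mol; the step told here lies inside that range. On a further step of the class take 1.8 kcal/mol off the electronic barrier and keep a margin of 1.4 kcal/mol: that held in at least four of five counted steps. Tried on this step: 64.2 kcal/mol with 1.8 kcal/mol taken off comes to 62.4 kcal/mol; the calculation gives 62.7 kcal/mol: 0.3 kcal/mol off, inside the margin.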